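All the forecaster could see were the two drawn molecules and the list of bonds that change, and every number of the calculation stayed hidden from it. Partner A is `C/[N:4]=[N+:8](/C)[O-:7]`, which bears N4, O7 and N8, and partner B is `[CH2:5]=[CH:9]OC`, which bears C5 and C9. In partner A, N4 carries a methyl group and a double bond to N8, and N8 carries the second methyl group, a formal positive charge and O7 with a formal negative charge. In partner B, C5 is the methylene end of the double bond and C9 carries the methoxy group. Two new bonds form, N4-C5 and O7-C9, and they close a five-membered ring of O7, N8, N4, C5 and C9. N4-N8 drops to a single bond, and C5-C9 drops to a single bond as well.

The forecaster reasoned that the methoxy group on C9 would make C5 the nucleophilic end of partner B. It reasoned that the decisive interaction would be donation from C5 into N4. The forecaster expected N4-C5 to be well advanced at the transition state, and it expected O7-C9 to lag well behind. The forecaster argued that partner A should be a poor dipole. It reasoned that the nitrogen-nitrogen pi bond would be strong and that the two methyl groups would stabilise the dipole. The forecaster judged the height of the barrier from those two points. The forecaster concluded that the transition state should be early, with the bonds still long and N4-N8 only partly lengthened.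

Now to the calculation, where along the path the bonds change in one stage. On the nitrogen side of the new ring, the optimised saddle point has N4-C5 at 2.01 Å at the transition state. The forecast of 2.12 Å for N4-C5 came out 0.11 Å too long, which counts as a hit. On the oxygen side the saddle point has O7-C9 at 2.08 Å. The forecast of 2.50 Å for O7-C9 came out 0.42 Å too long. The finished ring has N4-C5 at 1.46 Å at the product end of the path and O7-C9 at 1.40 Å.

The bond orders are of Wiberg's kind, in the IAO basis and the charges are IAO charges, at B3LYP-D3(BJ)/def2-SVP. The two forming bonds show an N4-C5 bond order of 0.49 at the transition state and an O7-C9 bond order of 0.36. The bonds already present in the ring stand at an N4-N8 bond order of 1.29, a C5-C9 bond order of 1.39 and an N8-O7 bond order of 1.17. Counted as progress, N4-C5 stands at 49% of its change in bond order, and O7-C9 stands at 37% of its change in bond order. Taking the pair, the two forming bonds have made 43% of their change in bond order on average, and the calculation also gives a synchronicity of 0.86 at the transition state. The blind forecast that the transition state would be early does not hold: this is a central transition state.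

How does charge move between the two molecules? Partner B has given up 0.16 e of charge at the transition state, and partner A has taken up 0.16 e of charge at the transition state. For the separate molecules, the calculation places the HOMO of partner B at -6.1 eV at B3LYP-D3(BJ)/def2-SVP and the LUMO of partner A at -1.1 eV at B3LYP-D3(BJ)/def2-SVP. The other pair of frontier orbitals consists of the HOMO of partner A at -7.0 eV at B3LYP-D3(BJ)/def2-SVP and the LUMO of partner B at 0.7 eV at B3LYP-D3(BJ)/def2-SVP. Set against each other, the gap from the HOMO of partner B to the LUMO of partner A at B3LYP-D3(BJ)/def2-SVP, 5.1 eV, is smaller than the gap from the HOMO of partner A to the LUMO of partner B at B3LYP-D3(BJ)/def2-SVP, 7.7 eV.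

That leaves the cost of reaching this point, and of getting to the ring. Energies are given in electronic energy at ωB97M-V/def2-TZVP//B3LYP-D3(BJ)/def2-SVP in the gas phase, unless something else is named, and a barrier is counted from the separated molecules. The step as a whole comes with a reaction energy in electronic energy between the separate, relaxed molecules of the two sides at ωB97M-V/def2-TZVP//B3LYP-D3(BJ)/def2-SVP in the gas phase that comes to -21.1 kcal/mol. Bending the two molecules into their saddle-point shapes has its price, and the electronic distortion energy of partner B at B3LYP-D3(BJ)/def2-SVP in the gas phase, 12.8 kcal/mol, is smaller than that of partner A, 29.2 kcal/mol. On the balance sheet for the climb, the 29.2 kcal/mol of electronic energy to distort partner A, the 12.8 kcal/mol of electronic energy to distort partner B and the electronic interaction energy of -20.6 kcal/mol between them add up to the barrier of 21.4 kcal/mol in electronic energy above the separated molecules at B3LYP-D3(BJ)/def2-SVP in the gas phase. The final figure for the climb is a 26.8 kcal/mol barrier in electronic energy above the separated molecules at ωB97M-V/def2-TZVP//B3LYP-D3(BJ)/def2-SVP in the gas phase. The blind forecast of 17.0 kcal/mol for the barrier in electronic energy above the separated molecules at ωB97M-V/def2-TZVP//B3LYP-D3(BJ)/def2-SVP in the gas phase came out 9.8 kcal/mol too low.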